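`c1coc([C:5](/[CH:8]=[CH:3]\[CH:9]=[CH2:4])=[CH2:6])n1>>c1coc([C:5]2=[CH:8][CH:3]=[CH:9][CH2:4][CH2:6]2)n1`

`c1ccc(O[C:5](/[CH:8]=[CH:3]\[CH:9]=[CH2:4])=[CH2:6])cc1>>c1ccc(O[C:5]2=[CH:8][CH:3]=[CH:9][CH2:4][CH2:6]2)cc1`

Taken from left to right as drawn, the one reaction is a 6 pi electrocyclic ring closure and so is the other.

The oxazol-2-yl member and the phenoxy member share the same six reacting carbons. On the left-hand side of each, these carbons form one open chain, running C6, C5, C8, C3, C9, C4, with methylene ends at C6 and C4 and double bonds at C5-C6, C3-C8 and C4-C9. On the right-hand side of each, the same six carbons make up a six-membered ring. That ring is a cyclohexadiene, with C4 and C6 as its two neighbouring methylene members. The right-hand side has one connection that the left-hand side lacks: C4-C6 forms and closes the ring. No connection between two atoms is lost; the three double bonds of the chain are what is gone. C5-C6, C3-C8 and C4-C9 each drop to a single bond, and C8-C5 and C9-C3 each rise to a double bond. The one group that is changed is the substituent on C5. In the oxazol-2-yl member it is an oxazole ring, attached through the ring carbon between nitrogen and oxygen; in the phenoxy member it is a phenyl ring attached through oxygen. On both sides of both reactions this group sits directly on C5, an atom whose bonds change.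

The structures of reactants and products were optimised once, in the gas phase, and both media use them; lower means more negative or less positive, and a lower member is named only where the two differ by more than 1.0 kcal/mol; only the medium changes; the reaction energies stay electronic and at B3LYP-D3(BJ)/def2-SVP; a reaction energy is, for both members, the difference between the reactant and the product, each at its lowest located minimum, left-hand side subtracted from right-hand side. For the reaction energy in the gas phase the calculation returns -23.9 kcal/mol for the oxazol-2-yl member and -19.0 kcal/mol for the phenoxy member, so that the oxazol-2-yl member lies 4.9 kcal/mol lower. In a conductor-like polarizable continuum model of toluene the reaction energy of the oxazol-2-yl member is -23.7 kcal/mol and that of the phenoxy member -18.9 kcal/mol, so that the oxazol-2-yl member lies 4.8 kcal/mol lower. Subtracting the oxazol-2-yl member's reaction energy from the phenoxy member's gives the energy of a formal exchange: the phenoxy member's reaction forwards, the oxazol-2-yl member's backwards. The oxazol-2-yl member's reaction energy shifts by +0.2 kcal/mol between the gas phase and the conductor-like model of toluene; the phenoxy member's shifts by +0.1 kcal/mol; the difference between the two changes by 0.1 kcal/mol, from +4.9 kcal/mol to +4.8 kcal/mol. The count for this class covers 108 pairs built from 88 reactions: the median shift of a reaction energy is 0.2 kcal/mol in size, the median change of a difference 0.1 kcal/mol; eight in ten differences change by 0.3 kcal/mol or less; 81 pairs can be ranked in the gas phase, and in the conductor-like model of toluene the ranking is unchanged in 77, reversed in none and lost, as too close, in 4; this pair is part of that count. On a further pair from this class, estimate the difference in the conductor-like model of toluene by the one in the gas phase; eight times out of ten the two lie within 0.3 kcal/mol; the ranking is kept in 77 of 81 ranked pairs; for a single reaction energy the median shift is 0.2 kcal/mol, two times the difference's 0.1 kcal/mol or more; what is measured is the change of medium, not the error of the continuum model. In this pair the difference changes by 0.1 kcal/mol, within the rule's 0.3 kcal/mol; in the gas phase as in the conductor-like model of toluene, the lower reaction energy belongs to the oxazol-2-yl member.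

How often such an estimate holds was counted on some computed cases of the class; for further cases it may hold less often.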